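Let us start with what stands on the board. The reactant `N[c:8]1[nH][cH:5][c:6]([NH2:4])[cH:7]1` is a five-membered ring holding one ring nitrogen that bears a hydrogen. C5 sits next to that ring nitrogen and carries a hydrogen. C6 is its neighbour and carries the amino group whose nitrogen is N4. C7 carries a hydrogen, and C8 carries the second amino group and closes the ring back to the ring nitrogen. In the product `N[C+:8]1N[C@@H:5]([NH2:4])[C-:6]=[CH:7]1` the amino group has moved over by one ring position. N4-C5 forms and C6-N4 breaks. As drawn, C5 ends up with four single bonds, C6 bears a formal negative charge and C8 a formal positive one. The three reacting atoms N4, C5 and C6 make a ring of three at the transition state.

What would one say from the drawing alone? The forecaster reasoned that the ring gives up its cyclic stabilisation when C5 turns tetrahedral, and that the separated charges of the product have little to hold them (it was mistaken about the positive charge, which is well stabilised by the nitrogens on C8). It thought the product would therefore sit high above the reactant, so the transition state should look like the product. The forecaster pictured the nitrogen lone pair bridging the two carbons evenly, so the two bond changes should run side by side. It expected one continuous motion with nothing distinct happening past the saddle point. The forecaster concluded that the barrier should be very high.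

Now we walk along the path. Two conventions are needed: bond orders are Wiberg bond orders in the IAO basis, and the level is B3LYP-D3(BJ)/def2-SVP in the gas phase and the energies are given in electronic energy, unless something else is named; a barrier is counted from the minimum at the reactant end of the path.

We look at the three-membered arrangement on the way up and ask where the nitrogen stands between its two carbons: at 25% of the stretch of the path in which the bonds change the electronic energy at B3LYP-D3(BJ)/def2-SVP in the gas phase is 84.4 kcal/mol above the minimum at the reactant end of the path, with N4-C5 at 1.81 Å (bond order 0.44), C6-N4 at 1.54 Å (0.89). Where is the top from here? The calculation says that the transition state comes at 31% of the stretch of the path in which the bonds change. On the position of the saddle point, the blind forecast that the transition state would be late does not hold: judged by how far the bond changes have come, the transition state is central.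

For the height of that top the calculation gives a barrier of 85.9 kcal/mol in electronic energy above the minimum at the reactant end of the path at B3LYP-D3(BJ)/def2-SVP in the gas phase. Beside it stands a barrier of 82.4 kcal/mol in electronic energy above the minimum at the reactant end of the path at ωB97M-V/def2-TZVP//B3LYP-D3(BJ)/def2-SVP in the gas phase. On the height, the blind forecast of 75.0 kcal/mol for the barrier in electronic energy above the minimum at the reactant end of the path at B3LYP-D3(BJ)/def2-SVP in the gas phase came out 10.9 kcal/mol too low.

Next we ask how the two bonds to N4 share the motion. At the saddle point itself, at the transition state, C6-N4 is less advanced than N4-C5. The calculation finds that N4-C5 reaches half of its change at 29% of the stretch of the path in which the bonds change, and that C6-N4 reaches half of its change at 54% of that stretch. On the sequence, the blind forecast that the two bonds would change together along the path does not hold: along the path C6-N4 lags behind N4-C5. On the form of the path as a whole, the forecast that the path would run in one stage does not hold: the path runs in two stages through a single transition state, with no minimum between them.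

What remains is the product end, where we look at the old bond from C6 to the nitrogen and at the energy that is left: at 99% of the stretch of the path in which the bonds change the electronic energy at B3LYP-D3(BJ)/def2-SVP in the gas phase is 60.6 kcal/mol above the minimum at the reactant end of the path, with N4-C5 at 1.47 Å (bond order 0.98), C6-N4 at 2.31 Å (0.11).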